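`CC(C)O[C@@H:1]([O:7][CH:2]=[CH2:8])[CH:6]=[CH2:9]`

C1 is the point to start from. Four things hang on it as drawn: a hydrogen, the oxygen of an isopropoxy group, O7, and C6. It is a stereocentre as drawn, and with two oxygens on it, it is an acetal carbon. O7 leads on to C2, the inner carbon of a vinyl group whose methylene end is C8. C6 is the inner carbon of a second vinyl group, whose methylene end is C9. The isopropyl group stands on its oxygen, off the chain. C2 and C6 each carry one hydrogen, and C8 and C9 carry two each.

So the reactant `[CH2:8]=[CH:2][O:7][C@@H:1]([CH:6]=[CH2:9])OC(C)C` holds a chain of six atoms, read from end to end as C8, C2, O7, C1, C6, C9, with a double bond at each end.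

The whole change, with labels: `CC(C)O[C@@H:1]([O:7][CH:2]=[CH2:8])[CH:6]=[CH2:9]>>CC(C)O/[CH:1]=[CH:6]/[CH2:9][CH2:8][CH:2]=[O:7]`.

The two methylene ends join, and C8-C9 forms. In the same step O7-C1 breaks. C2-O7 rises to a double bond, and C1-C6 rises to a double bond. C8-C2 drops to a single bond, and C6-C9 drops to a single bond. At the saddle point the reacting atoms form a ring of six atoms, in a boat shape.

The product `CC(C)O/[CH:1]=[CH:6]/[CH2:9][CH2:8][CH:2]=[O:7]` is an open chain of five carbons. C2 and O7 are now an aldehyde group at one end, and C8 and C9 are two methylene groups in the middle. The isopropoxy group stays on C1, which now sits at the other end of the chain in a double bond to C6. That double bond is drawn with the isopropoxy group and the chain on opposite sides, and the stereocentre at C1 is gone.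

This reaction's class has a card, which rests on 42 reactions of our own computing; each is, as drawn, a Claisen-type [3,3]-sigmatropic rearrangement of an allyl vinyl or allyl aryl ether, sulfide or amine, and has a path that joins its two ends; all of them are computed here along the path that passes through a boat-shaped saddle point and forms the new stereogenic double bond in the (E) form, and start from a 4-substituted allyl vinyl ether. The level is ωB97M-V/def2-TZVP//B3LYP-D3(BJ)/def2-SVP in the gas phase, the energies are electronic, and a barrier counts from the minimum at the reactant end of the path. The card's barriers have a median of 34.6 kcal/mol; eight of ten lie between 32.3 kcal/mol and 36.5 kcal/mol. As an estimate for a member left out, the median of the others has a mean absolute error of 1.3 kcal/mol; for 76% of the members it lies within two kcal/mol. The card's estimate for this reaction, made without it, comes to 34.6 kcal/mol. The barrier from the calculation itself is 31.3 kcal/mol. Among the card's barriers this one lies under the lower end of the span that holds eight of ten. At 3.3 kcal/mol too high, the estimate's miss is larger than the card's mean error of 1.3 kcal/mol. At the saddle point, C8-C9 measures 2.45 Å to 2.62 Å in eight of ten of the card's reactions, 2.55 Å by the card's estimate and 2.58 Å in the calculation; O7-C1 measures 2.00 Å to 2.08 Å in eight of ten of the card's reactions, 2.02 Å by the card's estimate and 2.10 Å in the calculation. Judged by how far the bond changes have come, the transition state is central.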